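From `C[O:3][C:4](=O)/[CH:6]=[N:5]/O>>C[O:3][CH:6]1[N:5](O)[C:4]1=O`, C4-N5 forms, C6-O3 forms, C4-O3 breaks and C6-N5 drops to a single bond. The steps of one class all share one pattern of changing bonds between the same elements; in this step a carbon-nitrogen bond forms, a carbon-oxygen bond forms, a carbon-oxygen bond breaks and a carbon-nitrogen double bond becomes a single bond; the members are steps that start from one molecule, taken from a public data set and computed anew. Membership goes by the changing bonds and by which of them share an atom, not by what else the molecule bears; the largest member has 9 non-hydrogen atoms. The reactant is a single open-chain molecule, the methyl ester of an oxime, and it has no ring and no formal charge. O3 is the ester's single-bonded oxygen: it carries the methyl group on one side and C4 on the other. C4 is the ester's carbonyl carbon, so it bears the carbonyl oxygen as well, and it is joined to C6. C6 carries one hydrogen and the double bond to N5, and N5 carries a hydroxyl group. Reading the two drawings side by side, the methoxy group changes carbon, from C4 to the neighbouring C6, and the nitrogen takes up the place on C4. The reacting atoms O3, C4, N5 and C6 form a ring of four atoms at the saddle point. New in the product is a ring of three atoms, a lactam made of C4, C6 and N5: C4 bears the carbonyl oxygen, C6 bears the methoxy group and its hydrogen, and N5 bears the hydroxyl group.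

The geometries come from B3LYP-D3(BJ)/def2-SVP; the barriers, electronic energies in the gas phase, count from the minimum at the reactant end of the path. The barrier of this step: 81.6 kcal/mol at B3LYP-D3(BJ)/def2-SVP; 81.3 kcal/mol at ωB97M-V/def2-TZVP; the move, -0.3 kcal/mol. The 74 steps of its class computed alike show +0.9 kcal/mol in the median for that change, eight of ten between -3.3 kcal/mol and +3.1 kcal/mol: this step lies inside that span. The class's median move, +0.9 kcal/mol, is smaller than the allowance, so it is the allowance that counts; what carries over to a next step computed alike is the barrier at B3LYP-D3(BJ)/def2-SVP plus the class's median, with an allowance of 4.2 kcal/mol, as an estimate of the barrier at ωB97M-V/def2-TZVP: of the steps counted, eight of ten or more bear that out. This step's own barriers, 81.6 kcal/mol at B3LYP-D3(BJ)/def2-SVP and 81.3 kcal/mol at ωB97M-V/def2-TZVP, differ by 0.3 kcal/mol; with the median added the sum reads 82.5 kcal/mol and misses by 1.2 kcal/mol: within the allowance; here the barrier at B3LYP-D3(BJ)/def2-SVP taken as it is lies nearer than the sum. This step belongs to the 74 steps counted.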